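`CC(C)[C:7](C)=[C:8]=O.COC[CH:9]=[O:2]>>COC[C@@H:9]1[C@@:7](C)(C(C)C)[C:8](=O)[O:2]1`

`CO[C:7](C)=[C:8]=O.COC[CH:9]=[O:2]>>COC[C@@H:9]1[C@@:7](C)(OC)[C:8](=O)[O:2]1`

Taken from left to right as drawn, the one reaction is a [2+2] cycloaddition of a ketene with a carbonyl compound to a beta-lactone and so is the other.

The same aldehyde stands on the left-hand side of both reactions: its carbonyl carbon C9 carries a methoxymethyl group and a hydrogen and is doubly bonded to O2. Its partner on that side is in each case a ketene, in which C8 is doubly bonded to its own oxygen and to C7, and C7 carries a methyl group and one other group. The right-hand side of each reaction holds a single molecule, a beta-lactone, whose four-membered ring contains one oxygen and three carbons. Two bonds are new on the right-hand side: C7-C9 forms and C8-O2 forms. Two double bonds of the left-hand side are gone: C7-C8 drops to a single bond and C9-O2 drops to a single bond. The one group that is changed is the other group on C7: an isopropyl group in the isopropyl member, bonded through a carbon, and a methoxy group in the methoxy member, bonded through its oxygen. On the left-hand side this group sits directly on C7, an atom whose bonds change. On the right-hand side it sits on that same atom, a ring carbon bonded to both C8 and C9.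

Reaction energies are ranked with their signs, the more negative being the lower, and not ranked at 1.0 kcal/mol or less apart; at neither level is a structure relaxed again: reactants and products stand as optimised at B3LYP-D3(BJ)/def2-SVP; one definition serves both members: right-hand side less left-hand side, taken between the separate, relaxed molecules of the two sides; gas phase and electronic energy are common to the four reaction energies.

The isopropyl member has a reaction energy of -36.4 kcal/mol at B3LYP-D3(BJ)/def2-SVP, the methoxy member one of -43.3 kcal/mol, so that the methoxy member lies 6.9 kcal/mol lower.

At ωB97M-V/def2-TZVP the reaction energy of the isopropyl member is -37.4 kcal/mol and that of the methoxy member -44.9 kcal/mol, so that the methoxy member lies 7.5 kcal/mol lower.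

The difference, the methoxy member's reaction energy less the isopropyl member's, is itself a reaction energy: that of a formal exchange, the methoxy member's reaction run forwards and the isopropyl member's run backwards.

Between B3LYP-D3(BJ)/def2-SVP and ωB97M-V/def2-TZVP the shifts in reaction energy are -1.0 kcal/mol for the isopropyl member, -1.6 kcal/mol for the methoxy member; that takes the difference from -6.9 kcal/mol to -7.5 kcal/mol: a change of 0.6 kcal/mol.

Within the class (461 counted pairs from 357 reactions), by size, reaction energies shift by 0.8 kcal/mol in the median and differences change by 0.4 kcal/mol; eight in ten differences change by no more than 0.9 kcal/mol; a lower member can be named at B3LYP-D3(BJ)/def2-SVP in 393 pairs: at ωB97M-V/def2-TZVP the same member is lower in 382, the other in none, and the call is too close in 11; this pair was itself counted.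

Looking ahead to the next pair of this class, take the difference as it stands at B3LYP-D3(BJ)/def2-SVP and use that value at ωB97M-V/def2-TZVP: eight pairs out of ten stay within 0.9 kcal/mol; the ranking is kept in 382 of 393 ranked pairs; single reaction energies are shifted at least twice as much, 0.8 kcal/mol against 0.4 kcal/mol in the median; the accuracy of either level is not what these counts test.

For this pair the rule is off by 0.6 kcal/mol, a miss within the 0.9 kcal/mol that covers eight pairs in ten; at B3LYP-D3(BJ)/def2-SVP as at ωB97M-V/def2-TZVP, the lower reaction energy belongs to the methoxy member.

How often such an estimate holds was counted on some computed cases of the class; for further cases it may hold less often.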